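The bonds that have to be made and broken run between the labelled atoms of `COC[C:5]#[N+:8][S-:2].C1C[C:4](=[O:3])CCO1>>COC[C:5]1=[N:8][S:2][O:3][C:4]12CCOCC2`. As drawn, from left to right, this step is a 1,3-dipolar cycloaddition of a nitrile sulfide to a carbonyl group. This way round is one of two ways in which these two partners could add; calculation alone does not settle which way such partners take in an experiment. Two bonds form, C5-C4 and S2-O3. C5-N8 drops to a double bond, and C4-O3 drops to a single bond. One partner, `COC[C:5]#[N+:8][S-:2]`, is an open chain in which C5 is triple-bonded to N8. N8 carries the formal positive charge, the terminal S2 carries the formal negative charge, and C5 bears a methoxymethyl group. The other partner, `[O:3]=[C:4]1CCOCC1`, is a six-membered cyclic ketone with one ring oxygen. Its carbonyl carbon C4, double-bonded to O3, stands opposite that ring oxygen and has a methylene group on each side. The product, `COC[C:5]1=[N:8][S:2][O:3][C:4]12CCOCC2`, holds a new five-membered ring of C5, N8, S2, O3 and C4, and the formal charges are gone. C4 now bears O3 and C5 and is the spiro atom shared by the new ring and the six-membered ring. S2 now bears O3, and C5 bears the methoxymethyl group and a double bond to N8. The two barriers told here count from the separated molecules; in this class two molecules meet at the saddle point; all at B3LYP-D3(BJ)/def2-SVP, geometries and harmonic frequencies too, as ideal gases at 298.15 K and 1 atm each. Three terms lead from the electronic barrier to the free energy of activation: zero-point energy, thermal enthalpy, and minus the temperature times the entropy, each as a change. For this step the calculation gives 15.0 kcal/mol in electronic energy and 29.3 kcal/mol in free energy: its correction is +14.3 kcal/mol. At the saddle point the two partners travel and tumble as one body; the free motion that is lost shows in the entropy term, +13.9 kcal/mol by itself. +13.8 kcal/mol is the median correction over 52 of the class's steps, and +12.3 kcal/mol to +15.1 kcal/mol holds four in five of them; the step told here lies inside that range. Once 13.8 kcal/mol was added, the electronic barrier came within the margin, 1.5 kcal/mol, of the barrier in free energy in at least four of five counted steps; estimate a further step likewise. On this step the rule predicts 28.8 kcal/mol, the calculation finds 29.3 kcal/mol, 0.5 kcal/mol away, inside the margin.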